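Look at the bonds to be made and broken in this step: `N(c1ncc(Cc2c(oc3c(c2C)cc([c:2]([O-:5])c3)C(C)(C)C)=O)cc1)C(=O)Nc1ccc(cc1)F.[CH3:3][Cl:9]>>n1cc(ccc1NC(=O)Nc1ccc(F)cc1)Cc1c(C)c2c(oc1=O)c[c:2]([O:5][CH3:3])c(c2)C(C)(C)C.[Cl-:9]`. O5-C3 forms and C3-Cl9 breaks. In the reactants, C3 carries three hydrogens and Cl9, and the negative charge is drawn on O5, which sits on the ring carbon C2. In the products, C3 carries three hydrogens and O5, and the negative charge is drawn on Cl9. The step is a substitution of halide by an aryloxide.

Now, what are you asking when you ask for the barrier of this step? Does one saddle point carry one number? Which kind of energy do you quote, and where does the count begin? Let us fix the terms. For this discussion, values are gas-phase electronic energy, counted from the separate molecules, save where noted. OrbMol v2 (a neural network potential) supplied the energies and coordinates.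

So how high is the saddle point on that scale? The calculation places it at a barrier of 11.2 kcal/mol in electronic energy above the isolated molecules. A single starting conformer lies behind the barrier.

Now change the kind of energy, and leave the zero alone. What happens to the number? Free energy (298 K, 1 atm, Grimme's treatment of low modes) instead of electronic energy raises the barrier counted from the separated molecules by 12.1 kcal/mol. You are then looking at a barrier of 23.3 kcal/mol in free energy above the isolated molecules. What does the treatment of low modes after Grimme do? It gives each vibration an entropy between that of an ideal oscillator and that of a free rotor, closer to the rotor the softer the vibration.

Where else can the count begin? Go back to electronic energy, and take the two partners held as one unit. For the same saddle point, you now read a barrier of 18.5 kcal/mol in electronic energy above the two partners' complex. How far apart are the two zeros? The electronic barrier is 7.3 kcal/mol higher from the two partners' complex than from the isolated molecules. And with free energy on this same zero? There the saddle point stands at a barrier of 21.1 kcal/mol in free energy above the complex of the two partners. The potential was trained to match ωB97M-V in def2-TZVPD.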